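The bonds to track in `CC(C)O[C:9]1=[CH:4][CH:5]=[C:8](C)[CH2:6][S:1](=O)(=O)[CH2:3]1>>CC(C)O[C:9](/[CH:4]=[CH:5]\[C:8](C)=[CH2:6])=[CH2:3].O=[S:1]=O` are C3-S1 and C6-S1.

The step drawn here, read from left to right, is a cheletropic loss of sulfur dioxide from a 2,7-dihydrothiepine 1,1-dioxide to a hexa-1,3,5-triene whose middle double bond is cis along the chain.

Left side: `C[C:8]1=[CH:5][CH:4]=[C:9](OC(C)C)[CH2:3][S:1](=O)(=O)[CH2:6]1`, a seven-membered ring of one sulfur atom and six carbons. Right side: the open-chain triene `[CH2:6]=[C:8](C)/[CH:5]=[CH:4]\[C:9](=[CH2:3])OC(C)C` and sulfur dioxide `O=[S:1]=O`. In the ring, S1 carries two oxo oxygens and is bonded to the methylene carbons C3 and C6. C3 is bonded to C9, which carries the isopropoxy group through its oxygen. C6 is bonded to C8, which carries a methyl group. C4 and C5 each carry one hydrogen. C3-S1 and C6-S1 are gone on the product side, where S1 is bonded to two oxygens and to no carbon. No two atoms that are unbonded on the left are joined on the right. The new double bonds lie along the carbon chain. C9-C4 drops to a single bond, and C5-C8 drops to a single bond. C4-C5 rises to a double bond. C3-C9 and C8-C6 each rise to a double bond, with C3 and C6 as the two methylene ends of the triene.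

The energies are electronic, in the gas phase; reaction energies are differences between the separate, relaxed molecules of the two sides; the geometries come from B3LYP-D3(BJ)/def2-SVP and stay the same at both levels. The reaction energy of this step is 21.0 kcal/mol at B3LYP-D3(BJ)/def2-SVP, 26.9 kcal/mol at ωB97M-V/def2-TZVP; that is a shift of +5.9 kcal/mol. In this class, with 137 steps counted, the same change of level shifts the reaction energy by +7.2 kcal/mol in the median, by +5.3 kcal/mol to +8.6 kcal/mol in eight of ten; this step is among those counted and lies inside that span. For a further step in this class, the reaction energy at ωB97M-V/def2-TZVP is estimated as the one at B3LYP-D3(BJ)/def2-SVP plus 7.2 kcal/mol, with a margin of 1.9 kcal/mol (how far the span above reaches from its median); it is the shift's spread that the margin measures: how near either level comes to the true value is another matter. This step by the rule: 21.0 kcal/mol plus 7.2 kcal/mol comes to 28.2 kcal/mol; the calculation at ωB97M-V/def2-TZVP has 26.9 kcal/mol; 1.3 kcal/mol apart, inside the margin.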